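What lay before the forecaster were the two drawn molecules, the list of bonds that change, the level of theory and the medium; no energy, no length and no bond order of the calculation was available to it. The structures themselves say a good deal. In the labelling used throughout, partner A is `N#C[C:9]#[N+:7][O-:4]`, which bears O4, N7 and C9, and partner B is `C[C:5]1=[CH:1]CCC1=O`, which bears C1 and C5. In partner A a cyano group sits on C9, and the chain runs on from C9 through N7 to O4, with a formal positive charge on N7 and a formal negative charge on O4. Partner B is a ring of five carbon atoms with a ketone; C5 carries a methyl group and is bonded to the carbonyl carbon, while C1 carries one hydrogen. In the product, `C[C@:5]12C(=O)CC[C@H:1]1[O:4][N:7]=[C:9]2C#N`, C9-C5 forms and O4-C1 forms, so a second ring is fused onto the carbocycle.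

The forecaster reasoned that both molecules are electron-poor, and it reasoned that the electronic barrier should therefore exceed that of a plain alkene with the same kind of reagent. It expected the union of two molecules into one to add an entropy cost on top of the electronic barrier, and the free-energy guess was built from these two contributions. On the geometry, the forecaster argued that C5 is the more encumbered carbon, since it becomes quaternary. The forecaster concluded that C9-C5 should be the longer of the two partial bonds, and that O4 should come closer to C1. The forecaster thought that the partial bonds of such an addition would be long, and it expected an early transition state.

The geometry comes first. At the saddle point the reacting atoms form a ring of five, and the optimised structure has C9-C5 at 2.23 Å at the transition state. The forecast of 2.32 Å for C9-C5 came out 0.09 Å too long, which counts as a hit. The other new contact appears as O4-C1 at 2.30 Å. For this carbon-oxygen distance, the forecast of 2.12 Å for O4-C1 came out 0.18 Å too short. The guess that C9-C5 would be the longer of the two partial bonds does not hold: it is the shorter.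

How far the bonding has come is a separate question from length. For what follows, the charges are IAO charges and the bond orders are of Wiberg's kind, in the IAO basis, at B3LYP-D3(BJ)/def2-SVP. By that count, C9-C5 stands at 28% of its change in bond order at the transition state, and O4-C1 stands at 25% of its change in bond order. As to the position of the saddle point on the path, the blind forecast that the transition state would be early holds: this is an early transition state.

There remains the height of the barrier, and a convention is needed for it: barriers are counted from the separated molecules; unless something else is named they are given in free energy (low modes after Grimme, 1 atm), in the gas phase, at ωB97M-V/def2-TZVP//B3LYP-D3(BJ)/def2-SVP. An analysis in electronic energy is available, and in it the 21.7 kcal/mol of electronic energy to distort partner A, the 5.4 kcal/mol of electronic energy to distort partner B and the electronic interaction energy of -16.7 kcal/mol between them add up to the barrier of 10.4 kcal/mol in electronic energy above the separated molecules at B3LYP-D3(BJ)/def2-SVP in the gas phase. The quantity that was to be estimated is the free energy, for which the calculation yields a barrier in free energy (low modes after Grimme, 1 atm) above the separated molecules at ωB97M-V/def2-TZVP//B3LYP-D3(BJ)/def2-SVP in the gas phase that comes to 26.0 kcal/mol. Against that value, the blind forecast of 25.0 kcal/mol for the barrier in free energy (low modes after Grimme, 1 atm) above the separated molecules at ωB97M-V/def2-TZVP//B3LYP-D3(BJ)/def2-SVP in the gas phase came out 1.0 kcal/mol too low, which counts as a hit.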